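Faced with `O=c1o[cH:6][cH:5][cH:2][cH:7]1.CN(C)[CH:3]=[CH2:8]>>CN(C)[C@@H:3]1[C@@H:6]2OC(=O)[C@@H:7]([CH:2]=[CH:5]2)[CH2:8]1`, the forecaster reasoned that the ring would accept electron density and that the alkene would donate it. The step drawn here, read from left to right, is a Diels-Alder reaction of a 2-pyrone with an alkene. Partner A is `O=c1[cH:7][cH:2][cH:5][cH:6]o1`, which bears C2, C5, C6 and C7, and partner B is `[CH2:8]=[CH:3]N(C)C`, which bears C3 and C8. The ring of the first molecule has six atoms, five carbons and one oxygen. In that ring, C7 is bonded to the carbonyl carbon and C6 is bonded to the ring oxygen, while C5 and C2 lie between them. In the second molecule, the dimethylamino group stands on C3 and C8 is the methylene end. Two bonds form, C7-C8 and C6-C3. C2-C5 rises to a double bond, while C7-C2, C5-C6 and C8-C3 drop to single bonds. The product, `CN(C)[C@H:3]1[CH2:8][C@@H:7]2[CH:2]=[CH:5][C@H:6]1OC2=O`, has C6 and C7 as bridgeheads, joined through the ester group, through C5 and C2, and through C3 and C8.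

The forecaster judged the carbonyl group in conjugation with the ring carbons to drain electron density from them. The dimethylamino group on C3 was thought to push electron density onto C8. The forecaster inferred that C8 would reach toward C7. It reasoned that negative charge building at C7 would spread into the carbonyl group (a mistake, since attack at C7 would put that charge on C2 and C6, out of conjugation with the carbonyl), and that positive charge building at C3 would be stabilised by the nitrogen lone pair. The forecaster expected C7-C8 to lead for that reason and to be fairly short at the transition state. C6-C3 should lag and still be long at that point. Such a well matched pair should have a small frontier orbital gap and a low barrier. The forecaster concluded that a low barrier on a strongly downhill profile would place the transition state early.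

The frontier orbitals of the separated molecules are the place to begin. Partner A has the HOMO of partner A at -6.7 eV at B3LYP-D3(BJ)/def2-SVP and the LUMO of partner A at -1.9 eV at B3LYP-D3(BJ)/def2-SVP. Partner B has the HOMO of partner B at -5.3 eV at B3LYP-D3(BJ)/def2-SVP and the LUMO of partner B at 1.1 eV at B3LYP-D3(BJ)/def2-SVP. Set against each other, the gap from the HOMO of partner A to the LUMO of partner B at B3LYP-D3(BJ)/def2-SVP, 7.8 eV, is larger than the gap from the HOMO of partner B to the LUMO of partner A at B3LYP-D3(BJ)/def2-SVP, 3.4 eV.

From the orbitals the question moves to energy, and here energies are given in electronic energy at ωB97M-V/def2-TZVP//B3LYP-D3(BJ)/def2-SVP in the gas phase, unless something else is named, and a barrier is counted from the separated molecules. The calculation gives a barrier of 24.6 kcal/mol in electronic energy above the separated molecules at ωB97M-V/def2-TZVP//B3LYP-D3(BJ)/def2-SVP in the gas phase. The blind forecast of 12.0 kcal/mol for the barrier in electronic energy above the separated molecules at ωB97M-V/def2-TZVP//B3LYP-D3(BJ)/def2-SVP in the gas phase was 12.6 kcal/mol too low.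

Geometry at the saddle point comes next. The optimised transition state has a C7-C8 distance of 1.90 Å at the transition state. The forecast of 2.05 Å for C7-C8 was 0.15 Å too long, which counts as a hit. The bond at the other end of the ring stands at a C6-C3 distance of 2.57 Å. The forecast of 2.85 Å for C6-C3 was 0.28 Å too long. On the far side of the saddle point, the computed path arrives at a C7-C8 distance of 1.56 Å at the product end of the path and a C6-C3 distance of 1.57 Å.

Electrons and bonds remain to be looked at, and for both the charges are IAO charges and the bond orders are of Wiberg's kind, in the IAO basis, at B3LYP-D3(BJ)/def2-SVP. Between the two molecules, partner B has given up 0.25 e of charge at the transition state, and partner A has taken up 0.25 e of charge at the transition state. The ring end bonded to the carbonyl carbon shows a charge of -0.21 e on C7 at the reactant end of the path and a charge of -0.15 e on C7 at the transition state. The forecast that negative charge would build at C7 does not hold. The ring end bonded to the ring oxygen shows a charge of 0.10 e on C6 at the reactant end of the path and a charge of -0.02 e on C6 at the transition state. The methylene end of the alkene shows a charge of -0.43 e on C8 at the reactant end of the path and a charge of -0.30 e on C8 at the transition state. The carbon that bears the dimethylamino group shows a charge of -0.03 e on C3 at the reactant end of the path and a charge of -0.03 e on C3 at the transition state.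

The new bonds appear in the saddle-point structure as C7-C8 with a bond order of 0.58 and C6-C3 with a bond order of 0.24. The former alkene bond stands as C8-C3 with a bond order of 1.30. Around the ring stand C7-C2 with a bond order of 1.23, C5-C6 with a bond order of 1.44 and C2-C5 with a bond order of 1.46. Counted over the whole path, C7-C8 stands at 60% of its change in bond order, and C6-C3 stands at 26% of its change in bond order. The two forming bonds have made 43% of their change in bond order on average. The blind forecast that the transition state would be early does not hold: this is a central transition state.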